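How does this alkyne take up boron and hydrogen, and how hard is that step?

Start with the bonds that the drawing demands in `C[C:3]#[CH:2].c1ccc2c(c1)O[BH:6]O2>>C/[CH:3]=[CH:2]/[B:6]1Oc2ccccc2O1`: C2-B6 has to form, C3-H6 has to form, and B6-H6 has to break. That makes two bonds made and one broken. Now read the partners atom by atom. In the alkyne, C2 is the end carbon, which carries its own hydrogen, and C3 is the inner carbon, which carries the methyl group. C2-C3 is drawn triple on the left of the arrow and double on the right. The borane is a five-membered ring of one boron, two oxygens and two carbons that it shares with a benzene ring. B6 is the boron of that ring, bonded to both oxygens, and H6 is the hydrogen on it. On the right of the arrow, B6 is bonded to C2 and keeps both oxygens, while the former H6 is bonded to C3. Each alkyne carbon thus gains one new partner: the end carbon takes the boron and the inner carbon takes the hydrogen. The methyl group stays on C3, and C2 keeps its own hydrogen.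

The step drawn here, read from left to right, is a hydroboration of an alkyne by a free monomeric borane, boron and hydrogen adding to one side over four centres.

Three things stay open, and only the path can settle them: where the transition state lies, how high it stands, and how far the bond changes have come there. We walk from the reactant end towards the product end, and two conventions help in reading the numbers. Unless something else is named, an energy here is an electronic energy at B3LYP-D3(BJ)/def2-SVP in the gas phase and a barrier is counted from the complex of the two partners. Also, the bond orders are of Wiberg's kind, in the IAO basis.

Keep your eye on three labels: C2-B6, C3-H6 and B6-H6. 3% into the stretch of the path in which the bonds change, the electronic energy at B3LYP-D3(BJ)/def2-SVP in the gas phase stands at 14.8 kcal/mol above the complex of the two partners; C2-B6 is 2.30 Å long (bond order 0.16), C3-H6 is 2.36 Å long (0.00), B6-H6 is 1.20 Å long (0.94).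

Where does the transition state lie? The transition state lies at 43% of the stretch of the path in which the bonds change.

How high does it stand? The climb comes out as a barrier of 32.7 kcal/mol at B3LYP-D3(BJ)/def2-SVP in the gas phase, in electronic energy, above the complex of the two partners. Beside it stands a barrier of 34.0 kcal/mol at ωB97M-V/def2-TZVP//B3LYP-D3(BJ)/def2-SVP in the gas phase, in electronic energy, above the complex of the two partners.

How far have the bond changes come at that saddle point? Judged by how far the bond changes have come at the transition state, 35% on average (under 40% early, over 60% late), the transition state is early; the per cent of the stretch says where it lies on the way, which is another measure.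

The path has a single stage.

Now read C2-B6, C3-H6 and B6-H6 once more, with H6 in mind. 99% into the stretch of the path in which the bonds change, the electronic energy at B3LYP-D3(BJ)/def2-SVP in the gas phase stands at 16.5 kcal/mol below the complex of the two partners; C2-B6 is 1.52 Å long (bond order 0.97), C3-H6 is 1.11 Å long (0.90), B6-H6 is 2.03 Å long (0.04).

At 99% of that stretch the path is not yet at its end: the energy there lies 31.6 kcal/mol above the minimum at the product end of the path. The step comes with a reaction energy of -48.1 kcal/mol at B3LYP-D3(BJ)/def2-SVP in the gas phase, in electronic energy, between the minima at the two ends of the path.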